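`Fc1ccccc1[C:7]#[N+:2][O-:4].COC[C:6]#[CH:9]`

Notes to self on four additions of one nitrile oxide to four alkynes. What sits on the reacting atoms, as drawn: in `[O-:4][N+:2]#[C:7]c1ccccc1F` the carbon C7 carries a phenyl ring with fluorine on the ring carbon next to the point of attachment, C7 is joined to N2, and N2 to the terminal oxygen O4. That part stays the same in all four. The partner is a terminal alkyne, with a hydrogen on C9 and the varied group on C6. The whole reaction, for the methoxymethyl member, is `Fc1ccccc1[C:7]#[N+:2][O-:4].COC[C:6]#[CH:9]>>COC[c:6]1[c:7](-c2ccccc2F)[n:2][o:4][cH:9]1`.

Two bonds form, C7-C6 and O4-C9, and the reacting atoms make a ring of five atoms at the transition state. Those atoms are C7, N2, O4, C9 and C6. The product of that member is `COC[c:6]1[cH:9][o:4][n:2][c:7]1-c1ccccc1F`, an isoxazole with the fluorophenyl ring on C7, the varied group on C6 and the hydrogen still on C9.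

Only the group on C6 differs. The four partners are `[CH:9]#[C:6]COC` with methoxymethyl, `[CH:9]#[C:6]C(F)(F)F` with trifluoromethyl, `[CH:9]#[C:6]C1CC1` with cyclopropyl and `[CH:9]#[C:6]C` with methyl. In each one the group is bonded straight to a reacting atom, C6, which is also one end of the new C7-C6 bond. In the product it stands on the ring carbon next to C7, the carbon with the fluorophenyl ring. C9 sits on the other side of C6. Sorting by what is drawn: trifluoromethyl and methoxymethyl hold atoms other than carbon and hydrogen, with three fluorines on the attached carbon in one and an oxygen on the attached carbon in the other. Cyclopropyl and methyl are plain hydrocarbon groups, a three-membered ring in one and a single carbon in the other.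

From the structures alone, the forecaster reasoned that an electron-poor alkyne would react more readily with this dipole. It reasoned that the trifluoromethyl group would make the alkyne poorer in electrons and turn C9 into the better site for O4, so that group should give the lowest barrier. The methoxymethyl group should come next, since the forecaster judged it a weak acceptor through its oxygen. The forecaster thought that the methyl group would act as a mild donor and would land above those two. The forecaster expected that the cyclopropyl group would give the highest barrier, being the strongest donor of the set and the largest group next to the fluorophenyl ring.

Now the calculation. The level is ωB97M-V/def2-TZVP//B3LYP-D3(BJ)/def2-SVP in the gas phase, the energies are given in electronic energy and a barrier is counted from the separated molecules, unless something else is named. The blind forecast that the barriers would rise in the order the trifluoromethyl member, the methoxymethyl member, the methyl member and the cyclopropyl member does not hold: in rising order of the barrier in electronic energy above the separated molecules at ωB97M-V/def2-TZVP//B3LYP-D3(BJ)/def2-SVP in the gas phase: the trifluoromethyl member, 10.5 kcal/mol; the methoxymethyl member, 13.4 kcal/mol; the cyclopropyl member, 15.3 kcal/mol; the methyl member, 16.6 kcal/mol. Those four barriers span a range of 6.1 kcal/mol between the lowest and the highest value of the barrier in electronic energy above the separated molecules at ωB97M-V/def2-TZVP//B3LYP-D3(BJ)/def2-SVP in the gas phase in the series.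

Now the products. In rising order of the reaction energy in electronic energy between the separate, relaxed molecules of the two sides at ωB97M-V/def2-TZVP//B3LYP-D3(BJ)/def2-SVP in the gas phase: the trifluoromethyl member, -88.2 kcal/mol; the methoxymethyl member, -84.8 kcal/mol; the cyclopropyl member, -82.9 kcal/mol, and the methyl member, -82.1 kcal/mol, about the same. Does the reaction energy go along with the barrier here?

Among the four members, in every pair that differs in both, the lower barrier in electronic energy above the separated molecules at ωB97M-V/def2-TZVP//B3LYP-D3(BJ)/def2-SVP in the gas phase goes with the lower reaction energy between the separate, relaxed molecules of the two sides; in one further pair the barrier differs though the reaction energy does not.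

Next come the transition states, starting from the distances at the two new bonds. C7-C6 ends on the carbon with the varied group, and in rising order of the length of C7-C6 at the transition state: the cyclopropyl member, 2.22 Å, and the methyl member, 2.24 Å, about the same; the trifluoromethyl member, 2.28 Å, and the methoxymethyl member, 2.29 Å, about the same. For the bond to the terminal carbon, in rising order of the length of O4-C9 at the transition state: the trifluoromethyl member, 2.21 Å, and the methoxymethyl member, 2.23 Å, about the same; the cyclopropyl member, 2.27 Å, and the methyl member, 2.27 Å, about the same. Does the O4-C9 distance at the transition state go along with the barrier?

Among the four members, in every pair that differs in both, the lower barrier in electronic energy above the separated molecules at ωB97M-V/def2-TZVP//B3LYP-D3(BJ)/def2-SVP in the gas phase goes with the shorter O4-C9 distance at the transition state; in two further pairs the barrier differs though that distance does not.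

Charges are next. By bond order is meant the Wiberg bond order in the IAO basis, by charge the IAO charge, at B3LYP-D3(BJ)/def2-SVP. C6 carries the varied group, and in rising order of the charge on C6 at the transition state: the trifluoromethyl member, -0.15 e; the methoxymethyl member, -0.09 e; the cyclopropyl member, -0.06 e, and the methyl member, -0.05 e, about the same. Does the charge on C6 at the transition state go along with the barrier?

Among the four members, in every pair that differs in both, the lower barrier in electronic energy above the separated molecules at ωB97M-V/def2-TZVP//B3LYP-D3(BJ)/def2-SVP in the gas phase goes with the more negative charge on C6 at the transition state; in one further pair the barrier differs though that charge does not.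

The other alkyne carbon is C9, and there in rising order of the charge on C9 at the transition state: the cyclopropyl member, -0.19 e, and the methyl member, -0.19 e, and the methoxymethyl member, -0.17 e, about the same; the trifluoromethyl member, -0.11 e.

How far have the two new bonds come at these transition states? The transition state is early in all four members. On average the two forming bonds stand at 19% of their change in bond order at the transition state of the trifluoromethyl member, and on average the two forming bonds stand at 21% of their change in bond order at the transition state of the cyclopropyl member. For the evenness of the two new bonds, the calculation finds a synchronicity of 1.00 at the transition state of the trifluoromethyl member and a synchronicity of 0.94 at the transition state of the methyl member. At the transition state of the trifluoromethyl member, O4-C9 and C7-C6 are about equally far along.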